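`c1ccc([N-:9][N+:4]#[CH:2])cc1.Fc1ccc([C:3]#[CH:8])cc1>>Fc1ccc(-[c:3]2[n:9](-c3ccccc3)[n:4][cH:2][cH:8]2)cc1`

`c1ccc([N-:9][N+:4]#[CH:2])cc1.c1ccc([C:3]#[CH:8])nc1>>c1ccc(-[n:9]2[n:4][cH:2][cH:8][c:3]2-c2ccccn2)cc1`

The two reactions shown share their class: either one, taken from left to right as drawn, is a 1,3-dipolar cycloaddition of a nitrile imine to an alkyne.

A single group separates the two reactions: the 4-fluorophenyl member carries a 4-fluorophenyl group on C3, and the 2-pyridyl member carries a 2-pyridyl group there. The left-hand side of each member holds two molecules. One is the same nitrile imine in both, a chain of C2, N4 and N9 with a formal positive charge on N4, a formal negative charge on N9, a triple bond C2-N4 and a phenyl group on N9. The other is a terminal alkyne with the triple bond C8-C3, a hydrogen on C8 and the varied group on C3. The right-hand side of each member holds one molecule, a pyrazole whose five-membered ring consists of C3, N9, N4, C2 and C8. Two bonds stand there that the left-hand side lacks: C2-C8 forms, and N9-C3 forms. C2-N4 drops to a double bond, C8-C3 drops to a double bond, and the formal charges are gone. The varied group sits directly on C3, an atom whose bonds change, on both sides of each reaction. On the right-hand side C3 is bonded to N9, which bears the phenyl group. In the 2-pyridyl group the ring nitrogen is next to the carbon bound to C3; in the 4-fluorophenyl group the fluorine stands on the ring position para to that carbon.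

The structures of reactants and products were optimised once, at B3LYP-D3(BJ)/def2-SVP, and their harmonic frequencies come from that level too; the reaction energies compared come from the single level B3LYP-D3(BJ)/def2-SVP, for the gas phase; a difference of 1.0 kcal/mol or less is too close to call; above that, the lower reaction energy is the more negative or less positive one; for both members the reaction energy is taken between the separate, relaxed molecules of the two sides, right-hand side less left-hand side; in the free energies the temperature is 298.15 K and each molecule is an ideal gas at 1 atm; where two molecules become one, the free motion of two is traded for vibration in one, and the entropy so lost puts the reaction energy in free energy above the electronic one.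

For the reaction energy in electronic energy the calculation returns -106.6 kcal/mol for the 4-fluorophenyl member and -108.5 kcal/mol for the 2-pyridyl member; the difference comes to 1.9 kcal/mol, and the lower value belongs to the 2-pyridyl member.

In free energy the reaction energy of the 4-fluorophenyl member is -87.0 kcal/mol and that of the 2-pyridyl member -88.6 kcal/mol, so that the 2-pyridyl member lies 1.6 kcal/mol lower.

On paper, the 2-pyridyl member's reaction forwards and the 4-fluorophenyl member's backwards add up to an exchange, whose energy is the 2-pyridyl member's reaction energy less the 4-fluorophenyl member's.

On going from electronic energy to free energy the reaction energy of the 4-fluorophenyl member shifts by +19.6 kcal/mol, the one of the 2-pyridyl member by +19.9 kcal/mol; the difference was -1.9 kcal/mol and becomes -1.6 kcal/mol: a change of 0.3 kcal/mol.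

Within the class (114 counted pairs from 136 reactions), 0.4 kcal/mol is the median size of a difference's change, 19.5 kcal/mol that of a reaction energy's shift; in eight pairs out of ten the change is 1.0 kcal/mol or less; for the 87 pairs that can be ranked in electronic energy, the ranking in free energy is the same in 83, reversed in 1 and too close to call in 3; this pair was itself counted.

Given a further pair from this class, take the difference as it stands in electronic energy and use that value in free energy: eight pairs out of ten stay within 1.0 kcal/mol; the ranking is kept in 83 of 87 ranked pairs; the 0.4 kcal/mol of a difference compares with 19.5 kcal/mol for a reaction energy on its own: at least double; the accuracy of the harmonic treatment is not what these counts test.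

In this pair the difference changes by 0.3 kcal/mol, within the rule's 1.0 kcal/mol; and the 2-pyridyl member keeps the lower reaction energy from electronic energy to free energy.

How often such an estimate holds was counted on some computed cases of the class; for further cases it may hold less often.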